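Two bonds carry the change in `CC[C:9]([S:4][CH2:5][CH:6]=[CH2:1])=[CH2:2]`: C2-C1 forms, joining the two terminal methylene carbons, and S4-C5 breaks, releasing the allyl group from sulfur. Around them the drawn structures are redistributed. C9-S4 rises to a double bond and C5-C6 rises to a double bond, whereas C2-C9 drops to a single bond and C6-C1 drops to a single bond. The outcome is the thioketone `CC[C:9](=[S:4])[CH2:2][CH2:1][CH:6]=[CH2:5]`, in which the ethyl group on C9 is untouched. At the transition state the reacting atoms form a ring of six atoms, and the optimised saddle point has the boat shape.

What does it cost to reach this saddle point? And what does the phrase "the barrier" denote, once a starting point and a level of theory have to be named? A convention comes before any value: what follows is electronic energy at ωB97M-V/def2-TZVP on geometries from B3LYP-D3(BJ)/def2-SVP in the gas phase wherever nothing else is named, with each barrier counted from the reactant at its lowest located minimum. Within that convention the calculation finds a barrier in electronic energy above the reactant at its lowest located minimum at ωB97M-V/def2-TZVP//B3LYP-D3(BJ)/def2-SVP in the gas phase that comes to 31.3 kcal/mol.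

The starting point of the count is the next matter. The reactant is a single molecule, yet the minimum at which the path from the saddle point ends is a reference of its own. Counted from there, the same saddle point has a barrier in electronic energy above the minimum at the reactant end of the path at ωB97M-V/def2-TZVP//B3LYP-D3(BJ)/def2-SVP in the gas phase that comes to 31.1 kcal/mol.

There remains the level of theory, with all geometries kept as they are. How do the other levels place this one saddle point? In the side-by-side comparison, on the geometries optimised at B3LYP-D3(BJ)/def2-SVP, the saddle point's and those of the minima on both sides, the barrier in electronic energy above the reactant at its lowest located minimum in the gas phase comes to 23.4 kcal/mol at B3LYP-D3(BJ)/def2-SVP, 22.2 kcal/mol at B3LYP-D3(BJ)/6-31G(d), 28.1 kcal/mol at M06-2X/6-311+G(d,p), 27.3 kcal/mol at M06-2X/6-31G(d) and 31.3 kcal/mol at ωB97M-V/def2-TZVP. Each can also be stated as a shift against the level that supplied the geometry. With the functional retained and the basis exchanged, set against B3LYP-D3(BJ)/def2-SVP, B3LYP-D3(BJ)/6-31G(d)//B3LYP-D3(BJ)/def2-SVP lowers the barrier, counted from the reactant at its lowest located minimum, by 1.3 kcal/mol, both in electronic energy in the gas phase. For the second functional, set against B3LYP-D3(BJ)/def2-SVP, M06-2X/6-31G(d)//B3LYP-D3(BJ)/def2-SVP raises the barrier, counted from the reactant at its lowest located minimum, by 3.9 kcal/mol, both in electronic energy in the gas phase. In its other basis, set against B3LYP-D3(BJ)/def2-SVP, M06-2X/6-311+G(d,p)//B3LYP-D3(BJ)/def2-SVP raises the barrier, counted from the reactant at its lowest located minimum, by 4.7 kcal/mol, both in electronic energy in the gas phase.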